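In the labelled reaction `COC(=O)[C:2]1=[C:1](c2ccccc2)[CH2:9][N:6]=[N:7][CH2:5]1>>COC(=O)[C:2]([C:1](c1ccccc1)=[CH2:9])=[CH2:5].[N:6]#[N:7]`, a methyl ester group sits on C2 and a phenyl group on C1, and these two carbons share the ring's one carbon-carbon double bond. As drawn, from left to right, this step is a retro-Diels-Alder loss of dinitrogen from a 3,6-dihydropyridazine to a diene. The reactant is a six-membered ring of four carbons and two nitrogens, linked in the sequence C2, C1, C9, N6, N7, C5 and back to C2. Next to the substituted carbons stand two methylene carbons: C9 is joined to C1, and C5 is joined to C2. Each of these methylene carbons bears two hydrogens and one nitrogen, with C9 bonded to N6 and C5 bonded to N7, and a double bond links N6 and N7. Neither nitrogen carries a hydrogen or a substituent, and the molecule has no formal charge. The ester group and the phenyl group hold no atom of a bond that changes.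

Two bonds break, C9-N6 and C5-N7: these are the two links between the carbon part of the ring and the nitrogen pair. Their loss opens the ring on both sides of the nitrogen pair and releases N6 and N7 as dinitrogen, in which N6-N7 rises to a triple bond. In the carbon fragment, C9-C1 rises to a double bond, C2-C5 rises to a double bond, and C1-C2 drops to a single bond. The hydrogens stay on their carbons. C9 and C5 are now the terminal methylene carbons of the diene, whose two double bonds are joined through C1-C2, with the phenyl group on C1 and the ester group on C2. Both barriers are electronic energies in the gas phase, counted from the reactant at its lowest located minimum, on geometries from B3LYP-D3(BJ)/def2-SVP. At B3LYP/def2-SVP this step's barrier is 11.2 kcal/mol, at B3LYP-D3(BJ)/def2-SVP 10.4 kcal/mol: a move by -0.8 kcal/mol. The class's own record, 326 steps computed alike: a median move of -0.2 kcal/mol, eight of ten from -0.8 kcal/mol to +0.4 kcal/mol: this step lies at the lower edge of that span. The class's median move, -0.2 kcal/mol, is small: what counts on a next step of this class computed alike is the allowance: the barrier at B3LYP/def2-SVP with the median added came within 0.6 kcal/mol of the barrier at B3LYP-D3(BJ)/def2-SVP in eight of ten or more of these steps. Held against this step: the sum, 11.0 kcal/mol, lies 0.6 kcal/mol from the barrier at B3LYP-D3(BJ)/def2-SVP, 10.4 kcal/mol: inside the allowance.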